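`c1ccc([C:2]#[N+:9][CH-:3][C:7]2=[C:1]([CH3:8])CCC2)cc1`

At the saddle point of this step, does H8 belong more to the carbon it leaves or to the carbon it goes to?

The reaction as drawn is `c1ccc([C:2]#[N+:9][CH-:3][C:7]2=[C:1]([CH3:8])CCC2)cc1>>c1ccc(/[CH:2]=[N:9]/[CH:3]=[C:7]2/CCC[C:1]2=[CH2:8])cc1`.

The step drawn here, read from left to right, is a [1,6] shift of hydrogen from a methyl group, cis to the dipole on the far carbon of the vinyl group, to the nitrile carbon of a C-vinyl nitrile ylide, giving a 2-azatriene.

Take the left side atom by atom. C2 carries the phenyl ring and is triple-bonded to N9, which bears the formal positive charge. N9 is joined to C3, which bears the formal negative charge, and C3 is joined to C7 of a five-membered ring. C7 is double-bonded to C1, and C1 carries the methyl group C8, which holds H8.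

One bond forms, H8-C2, and one breaks, H8-C8. In the same step C8-C1 rises to a double bond, C7-C3 rises to a double bond, C1-C7 drops to a single bond, and C2-N9 drops to a double bond.

What has to be known about the moving hydrogen? Its distance to each carbon comes to mind at once. The optimised saddle point has a single imaginary frequency of 1176i cm-1 and lengths of 1.43 Å for H8-C2 and 1.31 Å for H8-C8 at the transition state. The path starts with H8-C8 measuring 1.10 Å at the reactant end of the path and closes with H8-C2 measuring 1.11 Å at the product end of the path.

Distances to two different carbons still need a common scale. By bond order is meant the Wiberg bond order in the IAO basis, by charge the IAO charge, at B3LYP-D3(BJ)/def2-SVP. The saddle point has a bond order of 0.40 for H8-C2 at the transition state and a bond order of 0.53 for H8-C8. How far has each bond come? H8-C2 has covered 43% of the way to its product bond order, and H8-C8 has covered 45% of the way to its product bond order. H8-C8 and H8-C2 are about equally far along at the transition state.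

What charge does H8 carry as it crosses? The calculation finds H8 with a charge of 0.13 e at the reactant end of the path and H8 with a charge of 0.12 e at the transition state.

And the atoms between C8 and C2? Along this chain the saddle point has a bond order of 1.25 for C8-C1, a bond order of 1.27 for C7-C3 and a bond order of 1.49 for C1-C7. One more bond in the chain is drawn single on both sides, and there the calculation finds a bond order of 1.44 for C3-N9.

Where does this point lie between the two ends? This is a central transition state, and the path has a single stage.

How high is the climb to it, and how much does the answer hang on the method? The setting, unless another is named: free energy (harmonic, 1 M), B3LYP-D3(BJ)/def2-TZVP//B3LYP-D3(BJ)/def2-SVP, the gas phase, with a barrier measured from the reactant at its lowest located minimum. The barrier in free energy (harmonic, 1 M) above the reactant at its lowest located minimum in the gas phase, always with the saddle point and the minima on both sides as optimised at B3LYP-D3(BJ)/def2-SVP, comes to 14.1 kcal/mol at B3LYP-D3(BJ)/def2-SVP, 16.4 kcal/mol at B3LYP/6-31G(d), 17.9 kcal/mol at M06-2X/6-311+G(d,p), 13.9 kcal/mol at PBE0-D3(BJ)/def2-TZVP and 15.7 kcal/mol at B3LYP-D3(BJ)/def2-TZVP.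

Where does the step end? The calculation closes it with a -20.3 kcal/mol reaction energy in free energy (harmonic, 1 M) between the reactant and the product, each at its lowest located minimum at B3LYP-D3(BJ)/def2-TZVP//B3LYP-D3(BJ)/def2-SVP in the gas phase.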